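Which bonds have to be made and broken in `COC(=O)C[C:7]1=[C:8](C(=O)OC)[C@H:2]2O[C@@H:5]1[CH:1]=[CH:4]2>>COC(=O)C[C:7]#[C:8]C(=O)OC.o1[cH:2][cH:4][cH:1][cH:5]1`?

The step drawn here, read from left to right, is a retro-Diels-Alder loss of an alkyne from a 7-oxanorbornadiene to a furan.

Two bonds break, C2-C8 and C5-C7. No two atoms that are unbonded on the left are bonded on the right, and the new bonding on the product side lies between atoms that were already neighbours. C7-C8 rises from a double to a triple bond. C2-C4 rises to a double bond, C1-C5 rises to a double bond, and C4-C1 drops to a single bond.

What is the single molecule on the left? It is `COC(=O)C[C:7]1=[C:8](C(=O)OC)[C@@H:2]2[CH:4]=[CH:1][C@H:5]1O2`, a bicycle built on a six-membered carbon ring in which C2 and C5 face each other across the ring, with one oxygen atom bridging them.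

What does the alkyne on the right carry? It is `COC(=O)[C:8]#[C:7]CC(=O)OC`, an open chain of five carbons with a methyl ester at each end. C8 bears its ester group directly, while C7 bears a methylene group, and that methylene group bears the second ester group. The two breaking bonds therefore differ as drawn: C2-C8 ends at the carbon with the ester group, and C5-C7 ends at the carbon with the methylene group.

What is the second molecule on the right? It is `[cH:1]1[cH:4][cH:2]o[cH:5]1`, a five-membered ring with no substituent, in which the bridging oxygen now joins C2 and C5 as a ring member. C2 and C5, each with one hydrogen, are drawn as stereocentres on the left and are stereocentres no longer on the right.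

The geometries, the harmonic frequencies and the energies all come from one level, B3LYP-D3(BJ)/def2-SVP in the gas phase; both reaction energies are differences between the separate, relaxed molecules of the two sides, product side less reactant side; the class is one in which one molecule becomes two.

This step's reaction energy: 22.5 kcal/mol in electronic energy, 19.3 kcal/mol with zero-point energy; the correction is -3.2 kcal/mol.

Every vibration keeps some energy even at absolute zero, its zero-point energy; where one molecule splits, some of its vibrations turn into translation and rotation of the two parts, which takes from the product side's zero-point energy.

Taking every class together, over 8,144 computed steps in which one molecule becomes two, none larger than 24 non-hydrogen atoms, the corrections have their median at -3.8 kcal/mol; -5.0 kcal/mol to -2.4 kcal/mol holds four in five; a step of an unknown class can go by this: take 3.8 kcal/mol off its electronic reaction energy, give or take 1.4 kcal/mol.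

Set apart as this class, 242 counted steps show a median correction of -3.8 kcal/mol, with -4.4 kcal/mol to -3.0 kcal/mol for four in five; this step's own correction lies inside that range.

With the class known, take 3.8 kcal/mol off a further step's electronic reaction energy to get the one with zero-point energy, with a margin of 0.8 kcal/mol, that range's farthest reach from its median; a margin here is on the correction alone, not on the reaction energy's own accuracy.

Here the rule by the count of molecules yields 18.7 kcal/mol and the calculation 19.3 kcal/mol: a gap of 0.6 kcal/mol, inside that rule's margin of 1.4 kcal/mol.

The class's rule, worked likewise: 22.5 kcal/mol less 3.8 kcal/mol gives 18.7 kcal/mol, 0.6 kcal/mol from the computed 19.3 kcal/mol, inside the class's margin of 0.8 kcal/mol; on this step neither rule is the closer.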